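`CN(C)[C:1]([O:2][C@@H:9](C(F)F)[CH:6]=[CH2:5])=[CH2:3]`

Six atoms make up the ring in which the bonds change: C3, C1, O2, C9, C6 and C5, with C3 and C5 as its two open ends. The reaction as drawn is `CN(C)[C:1]([O:2][C@@H:9](C(F)F)[CH:6]=[CH2:5])=[CH2:3]>>CN(C)[C:1](=[O:2])[CH2:3][CH2:5]/[CH:6]=[CH:9]/C(F)F`. The starting material is an ether. On one side of O2 stands C1, which carries a dimethylamino group and is double-bonded to C3, a bare methylene end. On the other side of O2 stands C9, a stereogenic carbon with one hydrogen and a difluoromethyl group. C9 is joined to C6, which carries one hydrogen and is double-bonded to C5, a second methylene end. C3-C5 forms and O2-C9 breaks. In the same step, C3-C1 drops to a single bond, C6-C5 drops to a single bond, C1-O2 rises to a double bond and C9-C6 rises to a double bond. The product is an open-chain amide: C1 now bears a carbonyl oxygen, C3 and C5 are methylene groups joined by the new bond, and the new double bond on C6 and C9 is drawn in the (E) form.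

We have computed 41 reactions of this reaction's class ourselves and counted them into a card (a summary in numbers, counted over reactions of one class); as drawn, each of them is a Claisen-type [3,3]-sigmatropic rearrangement of an allyl vinyl or allyl aryl ether, sulfide or amine; without exception they start from an allyl vinyl ether with a group on its oxygen-bearing allyl carbon and a methoxy or dimethylamino group on its oxygen-bearing vinyl carbon; of each the card counts the path that passes through a chair-shaped saddle point and forms the new stereogenic double bond in the (E) form. The setting: electronic energy, ωB97M-V/def2-TZVP//B3LYP-D3(BJ)/def2-SVP, the gas phase; a barrier is measured from the minimum at the reactant end of the path. With 20.5 kcal/mol as their median, eight of ten of the card's barriers fall between 18.9 kcal/mol and 23.7 kcal/mol. On its own members, one left out at a time, the card's estimate errs by 1.6 kcal/mol on the mean and stays within two kcal/mol for 68% of them. This reaction's own estimate, made without it, is 20.5 kcal/mol. 24.1 kcal/mol is the barrier from this reaction's own calculation. This barrier lies over the upper end of the span in which eight of ten of the card's barriers lie. The estimate missed by 3.6 kcal/mol, too low; that is larger than the card's mean error of 1.6 kcal/mol. At the saddle point, for C3-C5 the card's middle eight tenths run from 2.41 Å to 2.64 Å, the card's estimate is 2.53 Å, the calculated length 2.36 Å; for O2-C9 the card's middle eight tenths run from 1.83 Å to 1.89 Å, the card's estimate is 1.87 Å, the calculated length 1.83 Å.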